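Student: If a paper quotes one barrier for this cycloaddition, how much of that number belongs to the level of theory?

Tutor: Let us begin with the two molecules as they are drawn. The diene `CC/[CH:4]=[CH:5]/[CH:6]=[CH2:8]` carries an ethyl group on C4, while its other terminus, C8, is a plain methylene end. The alkene `N#C/[CH:1]=[CH:2]/Cl` has a cyano group on C1 and a chlorine atom on C2, placed trans across the double bond. The product `CC[C@@H:4]1[CH:5]=[CH:6][CH2:8][C@H:2](Cl)[C@H:1]1C#N` is a cyclohexene, and setting it beside the starting materials tells us what has to happen. C8-C2 forms and C4-C1 forms. C6-C5 rises to a double bond. C8-C6 drops to a single bond, C5-C4 drops to a single bond, and C2-C1 drops to a single bond. In the product the carbon with the ethyl group is bonded to the carbon with the cyano group, and the former methylene end is bonded to the carbon with the chlorine atom.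

At the saddle point the reacting atoms form a ring of six atoms, and the approach is exo. The saddle point and the minima on both sides were optimised at B3LYP-D3(BJ)/def2-SVP; every other level named below is a single point on those geometries.

Now your question splits in two. What does going to B3LYP-D3(BJ)/def2-TZVP do to the barrier? And what does going to ωB97M-V/def2-TZVP do to it?

Before any energy, the convention: what follows is electronic energy at B3LYP-D3(BJ)/def2-SVP in the gas phase wherever nothing else is named, with each barrier counted from the separated molecules.

Take the levels one at a time. In the calculation, set against B3LYP-D3(BJ)/def2-SVP, B3LYP-D3(BJ)/def2-TZVP//B3LYP-D3(BJ)/def2-SVP raises the barrier, counted from the separated molecules, by 2.9 kcal/mol, both in electronic energy in the gas phase. For the remaining level, set against B3LYP-D3(BJ)/def2-SVP, ωB97M-V/def2-TZVP//B3LYP-D3(BJ)/def2-SVP raises the barrier, counted from the separated molecules, by 6.0 kcal/mol, both in electronic energy in the gas phase.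

With the shifts in hand, we can turn to the barriers themselves, in the same order of levels: on the geometries optimised at B3LYP-D3(BJ)/def2-SVP, the saddle point's and those of the minima on both sides, the barrier in electronic energy above the separated molecules in the gas phase comes to 12.3 kcal/mol at B3LYP-D3(BJ)/def2-SVP, 15.2 kcal/mol at B3LYP-D3(BJ)/def2-TZVP and 18.3 kcal/mol at ωB97M-V/def2-TZVP.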